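The groups on and beside the reacting atoms can be read straight from the drawn reaction, `C[n:9]1[n:1][n:8][c:7](-c2ccc(-c3ccc(Br)cc3)o2)[n:3]1>>C[N-:9][N+:3]#[C:7]c1ccc(-c2ccc(Br)cc2)o1.[N:1]#[N:8]`. A methyl group sits on N9, and C7 bears a furan ring, attached through a carbon next to the furan oxygen. The other carbon next to that oxygen carries a phenyl ring, and this phenyl ring has a bromine atom para to the furan. The reactant is a tetrazole, a five-membered ring of four nitrogen atoms and one carbon atom. Within it, N9 has N1 and N3 as its ring neighbours, N8 lies between N1 and C7, and N3 lies between C7 and N9. N9 is the one ring nitrogen with a group on it; N1, N3 and N8 carry none. Two ring bonds break, C7-N8 and N9-N1, and these breaks release the adjacent pair N1 and N8 as a molecule of dinitrogen, in which N1-N8 is drawn as a triple bond. What remains is an open chain running from N9 through N3 to C7. In it C7-N3 is drawn as a triple bond, N3 bears a formal positive charge and N9 a formal negative charge, and the chain is neutral overall.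

This reaction's class has a card (the numbers of one class's reactions, counted together), which rests on 48 reactions of our own computing; each is, as drawn, a loss of dinitrogen from a 2-substituted tetrazole to a nitrile imine; these reactions all start from a 2-methyltetrazole whose position 5 bears a furan-2-yl ring with a group at its own position 5. The setting: electronic energy, ωB97M-V/def2-TZVP//B3LYP-D3(BJ)/def2-SVP, the gas phase; a barrier is measured from the minimum at the reactant end of the path. The barriers on the card centre on a median of 51.4 kcal/mol and, for eight of ten, stay between 50.6 kcal/mol and 52.1 kcal/mol. With each member left out in turn, the median of the others misses its barrier by 0.5 kcal/mol on the mean and comes within two kcal/mol for 100% of them. Made without this reaction, the estimate is 51.4 kcal/mol. The barrier that the calculation finds for this reaction is 51.6 kcal/mol. Among the card's barriers this one lies inside the span that holds eight of ten. The estimate stands 0.2 kcal/mol too low, which is smaller than the 0.5 kcal/mol that the card errs by on the mean. At the saddle point, for C7-N8 eight of ten of the card's reactions have 1.80 Å to 1.81 Å, the card estimates 1.81 Å, and the calculation gives 1.81 Å; for N9-N1 eight of ten of the card's reactions have 2.07 Å to 2.13 Å, the card estimates 2.10 Å, and the calculation gives 2.11 Å.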